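Notes to self on this pair, structures first. The first partner is `C/[C:7](c1ccc(C#N)cc1)=[S+:6]\[O-:5]`. C7 carries a methyl group and an aryl ring with a cyano group in the para position, and it is double-bonded to S6. S6 has a formal positive charge and is bonded to O5, which has a formal negative charge. The second partner is `C[C:1]#[C:2]Br`: a triple bond between C1 and C2, with a methyl group on C1 and bromine on C2.

What can happen? The chain C7, S6, O5 has two ends, the triple bond has two carbons, and each end takes one carbon. That gives two orientations and two products. Each product is a five-membered ring made of C7, S6, O5 and the two former alkyne carbons.

Take the bromo-bearing carbon at carbon path first: `C/[C:7](c1ccc(C#N)cc1)=[S+:6]\[O-:5].C[C:1]#[C:2]Br>>C[C@:7]1(c2ccc(C#N)cc2)[S:6][O:5][C:1](C)=[C:2]1Br`. Here C7-C2 forms and O5-C1 forms. Bromine ends up on the ring carbon bonded to C7, and the methyl group ends up on the ring carbon bonded to O5.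

The bromo-bearing carbon at oxygen path swaps the partners: `C/[C:7](c1ccc(C#N)cc1)=[S+:6]\[O-:5].C[C:1]#[C:2]Br>>C[C@:7]1(c2ccc(C#N)cc2)[S:6][O:5][C:2](Br)=[C:1]1C`. Here C7-C1 forms and O5-C2 forms. Bromine now sits on the ring carbon bonded to O5.

In both paths two bonds form, C7-S6 drops to a single bond and C1-C2 drops from a triple to a double bond. C7 ends up with four single bonds, to the methyl group, the aryl ring, S6 and one ring carbon. The reacting atoms form a ring of five atoms at the transition state of either path.

The forecaster looked at these same structures and reasoned about electron density. The forecaster reasoned that the cyano group would pull density out of the dipole, and, probably mistakenly, that C7 would still be its nucleophilic end, which is more likely O5. From its premise about C7, it reasoned that O5 would seek the electron-rich alkyne carbon. The forecaster argued that the lone pair on bromine would push density onto C1, and, probably mistakenly, that C2 would be left as the electron-poor site, which in this alkyne is more likely the methyl-bearing C1. On the forecaster's premises, C2 should then pair with C7, and C1 should pair with O5. The forecaster thought that a new bond at C2 would leave developing character on C1 next to the methyl group, and that this would be a comfortable arrangement. The forecaster judged that the size of bromine would pull the other way by a small amount. The forecaster expected that the bromo-bearing carbon at carbon path would have the lower barrier.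

Energies are given in electronic energy at ωB97M-V/def2-TZVP//B3LYP-D3(BJ)/def2-SVP in the gas phase, unless something else is named, and a barrier is counted from the separated molecules.

The blind forecast that the bromo-bearing carbon at carbon path would have the lower barrier holds: the barrier in electronic energy above the separated molecules at ωB97M-V/def2-TZVP//B3LYP-D3(BJ)/def2-SVP in the gas phase on the bromo-bearing carbon at oxygen path, 23.7 kcal/mol, is higher than that on the bromo-bearing carbon at carbon path, 20.0 kcal/mol.

For the size of the gap, the blind forecast of 2.0 kcal/mol for the gap by which the bromo-bearing carbon at carbon path would lie below the other, both barriers taken in electronic energy above the separated molecules at ωB97M-V/def2-TZVP//B3LYP-D3(BJ)/def2-SVP in the gas phase, came out 1.7 kcal/mol too small, which counts as a hit.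

Written as a plain result, the barrier in electronic energy above the separated molecules at ωB97M-V/def2-TZVP//B3LYP-D3(BJ)/def2-SVP in the gas phase of the bromo-bearing carbon at carbon path lies 3.7 kcal/mol below that of the bromo-bearing carbon at oxygen path.

The bromo-bearing carbon at carbon path is favoured over the bromo-bearing carbon at oxygen path, of the paths computed.

Now the saddle points themselves. By bond order is meant the Wiberg bond order in the IAO basis, by charge the IAO charge, at B3LYP-D3(BJ)/def2-SVP.

On position along the path, the transition state is early in both paths.

The two paths are about the same in the mean share of their change in bond order that the two forming bonds have made, the charge on C7 and the synchronicity, all at the transition state.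

Next question: what charges do O5 and the two alkyne carbons carry at the saddle point? The calculation has O5 with a charge of -0.70 e at the transition state of the bromo-bearing carbon at carbon path, C2 with a charge of -0.25 e and C1 with a charge of 0.06 e.

The other orientation has O5 with a charge of -0.68 e at the transition state of the bromo-bearing carbon at oxygen path, C2 with a charge of -0.12 e and C1 with a charge of -0.08 e.

Then the two ring products, each relaxed on its own: the reaction energy in electronic energy between the separate, relaxed molecules of the two sides at ωB97M-V/def2-TZVP//B3LYP-D3(BJ)/def2-SVP in the gas phase on the bromo-bearing carbon at carbon path, -54.8 kcal/mol, is lower than that on the bromo-bearing carbon at oxygen path, -51.1 kcal/mol.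

One more pair of barriers for the notes, from the geometry's own functional: the barrier in electronic energy above the separated molecules at B3LYP-D3(BJ)/def2-SVP in the gas phase on the bromo-bearing carbon at carbon path, 10.6 kcal/mol, is lower than that on the bromo-bearing carbon at oxygen path, 14.1 kcal/mol.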